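The forecaster reasoned from this drawing: `c1c(/C=C/C=C/C(/[CH:8]=[CH:9]/c2ccccn2)=O)nccc1.[CH:1]1C[CH:6]=[CH:5][CH:3]=1.N(C1CCCCC1)C(=S)Nc1cc(cc(C(F)(F)F)c1)C(F)(F)F>>c1cccc(n1)[C@H:9]1[C@@H:6]2[CH:5]=[CH:3][C@@H:1](C2)[C@@H:8]1C(=O)/C=C/C=C/c1ccccn1.c1(NC(=S)NC2CCCCC2)cc(cc(C(F)(F)F)c1)C(F)(F)F`. The reaction is a Diels-Alder reaction of an unsaturated carbonyl compound with a thiourea beside it. The forecaster was shown the drawings, the changing bonds, the method and the questions, and no number.

I read the drawing myself before I go on. C8 and C9 are the alkene carbons beside the carbonyl. C9 bears a pyridyl ring. C6 and C1 are the two ends of the diene in the cyclopentadiene. Two bonds form, C9-C6 and C8-C1. C8-C9 drops to a single bond in the product. C6-C5 and C3-C1 drop to single bonds too. C5-C3 becomes a double bond. The thiourea stands unchanged on both sides.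

Now I take up the reasoning. The forecaster thought the thiourea should sit on the carbonyl oxygen. It reasoned that the two acidic hydrogens would pull electron density out of the alkene. The forecaster judged the ketone to be the stronger acceptor. It reasoned that C9 should be the more electrophilic end. Charge would flow from the diene into the ketone, so C9-C6 should run ahead of C8-C1. The forecaster expected the pyridyl ring on C9 to moderate this, since the ring would polarise the alkene the opposite way. The forecaster concluded that C9-C6 should be the shorter bond at the saddle point and C8-C1 the longer one, with a moderate gap between them.

On the barrier the forecaster reasoned that the cyclopentadiene was locked in its reactive shape, so little should have to be paid for it. It argued that giving up part of the conjugation at C8-C9 would raise the barrier a little. It expected the thiourea's activation to lower the barrier by more than that.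

Now I go to the calculation. Coordinates and energies stem from OrbMol v2, which is a neural network potential. The potential imitates ωB97M-V/def2-TZVPD. Energies and geometries both carry a correction from a small network trained on like steps at the potential's target DFT level. Energies are gas-phase electronic energy, measured from the starting minimum; at the start of the path the molecules form one complex.

For the whole step I note a -18.7 kcal/mol reaction energy from the first minimum to the last, the products lying together as one complex. The climb itself comes out as a barrier of 19.1 kcal/mol. The blind guess of 16.0 kcal/mol for the barrier ended up 3.1 kcal/mol too low. A single arrangement and conformer of the partners was followed, and a lower one may exist.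

Now the bonds. The bond orders are Wiberg values, taken from GFN2-xTB. Two of the drawn double bonds of the reacting alkene and diene give a bond order of 1.40 for C8-C9 in the transition structure and a bond order of 1.44 for C6-C5. The rest of the diene carbons give a bond order of 1.41 for C5-C3 and a bond order of 1.46 for C3-C1. The new bonds carry a bond order of 0.35 for C9-C6 and a bond order of 0.28 for C8-C1.

I check the product next. There I find C9-C6 of length 1.57 Å at the end of the path and a C8-C1 distance of 1.57 Å at the path's product end.

Back to the saddle point, one bond at a time. The structure has C9-C6 measuring 2.16 Å in the transition state. The forecast of 2.10 Å for C9-C6 ended up 0.06 Å too short. The other new bond shows C8-C1 of length 2.24 Å at the transition state. The forecast of 2.45 Å for C8-C1 turned out 0.21 Å too long. A hydrogen bond that is not drawn joins a hydrogen on nitrogen of the aryl cyclohexyl thiourea to a carbonyl oxygen at all three points. The carbonyl group on the alkene lies under the diene (endo), and the other approach is not told here.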